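Let us see what sits around the reacting atoms in the step on the board: `C/[CH:7]=[CH:6]/c1cc(F)cc(F)c1.C[C:2](=[O:5])[O:1][OH:3]>>C[C@@H:7]1[C@@H:6](c2cc(F)cc(F)c2)[O:3]1.C[C:2]([OH:5])=[O:1]`. On the alkene, C7 carries a methyl group and C6 carries the aryl ring with its two fluorines. C7 and C6 are joined by the double bond. On the peracid, H3 sits on O3 and O3 is joined to O1. O1 is joined to the carbonyl carbon C2, which also bears O5 and a methyl group. Now we compare the two sides of the arrow. O3 is bonded to both C7 and C6 on the right, and the former H3 sits on O5. We read off that C7-O3, C6-O3 and H3-O5 form, while O3-H3 and O3-O1 break: three bonds form and two break. The step drawn here, read from left to right, is an epoxidation of an alkene by a peracid (the Prilezhaev reaction).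

Before any number, we retell what a forecaster expected from these structures alone. The forecaster reasoned that all five bond changes would pass through a single transition state with no intermediate, and that the path would run in one stage. It reasoned that the new carbon-oxygen bonds and the stretching of the peroxide bond would come before the proton transfer, so C6-O3 should change before O3-H3. The forecaster pictured a saddle point with the proton transfer still to come, and it expected the transition state to be early. The forecaster reasoned that the two fluorines would make the ring electron poor and that the methyl group would partly compensate. A slightly deactivated alkene should need a somewhat raised barrier.

With that on the board, we turn to the calculation. Unless the sentence names something else, read every energy as electronic energy at B3LYP-D3(BJ)/def2-SVP in the gas phase and every barrier as measured from the complex of the two partners. The charges are IAO charges and the bond orders are of Wiberg's kind, in the IAO basis.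

We keep our eye on O3 and on what binds it to C7, C6, O1 and H3. 25% into the stretch of the path in which the bonds change, the electronic energy at B3LYP-D3(BJ)/def2-SVP in the gas phase stands at 17.5 kcal/mol above the complex of the two partners; C7-O3 is 2.07 Å long (bond order 0.23), C6-O3 is 2.33 Å long (0.15), H3-O5 is 1.66 Å long (0.13), O3-H3 is 1.00 Å long (0.73), O3-O1 is 1.72 Å long (0.66).

Where does the transition state lie? The transition state is reached at 35% of the stretch of the path in which the bonds change. The blind forecast that the transition state would be early holds: the several forming and breaking bonds have made 27% of their change in bond order at the transition state, on average: by that measure (under 40% early, over 60% late) it is early; where it lies on the way, in per cent of the stretch, is another measure.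

How high is it? The calculation reports a barrier that comes to 28.7 kcal/mol in electronic energy above the complex of the two partners at ωB97M-V/def2-TZVP//B3LYP-D3(BJ)/def2-SVP in the gas phase. Beside it stands a barrier that comes to 18.7 kcal/mol in electronic energy above the complex of the two partners at B3LYP-D3(BJ)/def2-SVP in the gas phase. The blind forecast of 17.0 kcal/mol for the barrier in electronic energy above the complex of the two partners at B3LYP-D3(BJ)/def2-SVP in the gas phase turned out 1.7 kcal/mol too low, which counts as a hit.

Do the bonds around O3 change together or one after the other? Along the path C7-O3 changes before C6-O3, and along the path O3-H3 lags behind O3-O1. Along the path H3-O5 and O3-H3 change together. For the pair C6-O3 and O3-H3, the blind forecast that C6-O3 would change before O3-H3 along the path has the numbers leaning in its favour: the changes in bond order between the points quoted above and below put C6-O3 ahead, though not by enough on every measure for a firm call. The forecast that the path would run in one stage holds: along the path the bonds change in one stage.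

Now we look at H3 and its two oxygens, O3 and O5. 75% into the stretch of the path in which the bonds change, the electronic energy at B3LYP-D3(BJ)/def2-SVP in the gas phase stands at 1.6 kcal/mol above the complex of the two partners; C7-O3 is 1.50 Å long (bond order 0.85), C6-O3 is 1.93 Å long (0.49), H3-O5 is 1.48 Å long (0.29), O3-H3 is 1.11 Å long (0.56), O3-O1 is 2.20 Å long (0.11). The point at 75% of that stretch is not the path's end: its energy stands 56.1 kcal/mol above the minimum at the product end of the path. The calculation gives a reaction energy of -54.5 kcal/mol in electronic energy between the minima at the two ends of the path at B3LYP-D3(BJ)/def2-SVP in the gas phase.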